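`C/C(c1ccccn1)=[C:2]1\[CH2:8][C:1](=O)[O:6]1`

Start with the four-membered ring and what hangs on it. You have one ring oxygen, O6, and three ring carbons: C1, C2 and C8. C1 carries a carbonyl oxygen outside the ring, so O6 and C1 belong to a cyclic ester group. C8 is a plain methylene with two hydrogens. And C2? Its double bond outside the ring runs to a carbon that holds a methyl group and a pyridine ring, joined through the ring carbon next to the pyridine nitrogen. Here is the reaction as drawn: `C/C(c1ccccn1)=[C:2]1\[CH2:8][C:1](=O)[O:6]1>>CC(c1ccccn1)=[C:2]=[CH2:8].O=[C:1]=[O:6]`. As drawn, from left to right, this step is a loss of carbon dioxide from a 4-alkylidene beta-lactone to an allene.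

Which bonds change? Walk round the ring and you meet four bonds, and every one of them is involved. Two bonds break: C8-C1 and O6-C2. These two share no atom, so the ring comes apart into two fragments. Each of the remaining ring bonds changes its order: C8-C2 rises to a double bond, and C1-O6 rises to a double bond. No bond of the methyl group or of the pyridine ring is among those that change, and the double bond from C2 out of the ring stays as drawn.

What do the reacting atoms bear in the products? C2 now bears two double bonds, one to C8 and one to the carbon with the methyl group and the pyridine ring. C8 is a terminal methylene. C1 now bears two double bonds to oxygen, one to its carbonyl oxygen and one to O6, and this unit leaves as carbon dioxide.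

Electronic energies in the gas phase, barriers from the reactant at its lowest located minimum; both levels on geometries from B3LYP-D3(BJ)/def2-SVP. This step's barrier reads 47.8 kcal/mol at B3LYP-D3(BJ)/def2-SVP and 44.2 kcal/mol at B3LYP-D3(BJ)/def2-TZVP, a move by -3.6 kcal/mol. For that change the class's median is -3.7 kcal/mol over 39 steps computed alike; eight of ten lie between -4.1 kcal/mol and -3.1 kcal/mol; this step lies inside that span. A next step of this class computed alike: its barrier at B3LYP-D3(BJ)/def2-SVP plus the class's median, give or take 0.6 kcal/mol, is what to expect at B3LYP-D3(BJ)/def2-TZVP: it held in eight of ten or more of these steps. For this step the sum is 44.1 kcal/mol and the barrier at B3LYP-D3(BJ)/def2-TZVP 44.2 kcal/mol: 0.1 kcal/mol apart, within the allowance; taken as it is, the barrier at B3LYP-D3(BJ)/def2-SVP misses that at B3LYP-D3(BJ)/def2-TZVP by 3.6 kcal/mol; this step is itself among the 39 steps counted. On the same geometries the more reliable ωB97M-V/def2-TZVP gives this step a barrier of 52.1 kcal/mol.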